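In `COC(OC)[C:7](=[CH2:3])[CH2:6][S@@:8](C)=[O:4]>>COC(OC)[C:7]([CH2:3][O:4][S:8]C)=[CH2:6]` the bond to be made is C3-O4 and the bond to be broken is C6-S8. As drawn, from left to right, this step is a [2,3]-sigmatropic rearrangement of an allylic sulfoxide or selenoxide (the Mislow-Evans type).

What is the starting molecule? It is a sulfoxide built on a chain of three carbons: C3, C7 and C6. C3 is a methylene end, joined to C7 by a double bond. C7 is the inner carbon of the chain and bears a dimethoxymethyl group, an acetal carbon with two methoxy groups on it. C6 is a methylene carbon, joined by single bonds to C7 and to S8.

What sits on the sulfur? S8 bears a methyl group, C6, and the oxygen O4, drawn with a double bond. The drawing marks S8 as a stereocentre. O4 bears nothing else.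

Which atoms take part? The reacting atoms are C3, C7, C6, S8 and O4. At the saddle point they form a ring of five atoms, in that sequence, closed by the contact between O4 and C3.

What changes beside the bond made and the bond broken? C7-C6 rises to a double bond. C3-C7 drops to a single bond. S8-O4 drops to a single bond.

What is new in the product? It is a sulfenate ester. O4 now links C3 to S8, S8 bears O4 and its methyl group and carries no stereo mark, and C6 has become the methylene end of the double bond. C7 keeps the dimethoxymethyl group.

Electronic energies in the gas phase, barriers from the reactant at its lowest located minimum; both levels on geometries from B3LYP-D3(BJ)/def2-SVP. From B3LYP/def2-SVP to B3LYP-D3(BJ)/def2-SVP this step's barrier goes from 13.4 kcal/mol to 12.7 kcal/mol: by -0.7 kcal/mol. Among the 99 steps of its class computed alike the median move is -0.8 kcal/mol; between -1.5 kcal/mol and +0.1 kcal/mol lie eight of ten: this step lies inside that span. The barrier at B3LYP/def2-SVP with the class's median added came within 0.9 kcal/mol of the barrier at B3LYP-D3(BJ)/def2-SVP in eight of ten or more of these steps: allow for as much on a next step of the class. This step's own sum, 12.6 kcal/mol, misses its barrier at B3LYP-D3(BJ)/def2-SVP by 0.1 kcal/mol: within the allowance; with nothing added the two barriers lie 0.7 kcal/mol apart; this step is itself among the 99 steps counted. This step's barrier is better taken from ωB97M-V/def2-TZVP, which on the same geometries gives 25.1 kcal/mol.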